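`O=[C:5]=[CH:8]Cl.FC(F)(F)[CH:9]=[O:6]>>O=[C:5]1[C@H:8](Cl)[C@@H:9](C(F)(F)F)[O:6]1`

`O=[C:5]=[CH:8]Cl.C[CH:9]=[O:6]>>C[C@H:9]1[C@H:8](Cl)[C:5](=O)[O:6]1`

The two reactions shown share their class: either one, taken from left to right as drawn, is a [2+2] cycloaddition of a ketene with a carbonyl compound to a beta-lactone.

The trifluoromethyl member and the methyl member share their left-hand ketene: C5 carries the terminal oxygen and is doubly bonded to C8, and C8 carries chlorine and hydrogen. Beside the ketene stands, in each member, an aldehyde, whose carbon C9 is doubly bonded to O6 and carries one hydrogen. On the right-hand side, each member has a single molecule, a beta-lactone with a four-membered ring. The atoms of that ring are C5, C8, C9 and O6. Two bonds stand on the right-hand side that are absent on the left: C8-C9 joins the chlorine-bearing carbon of the ketene to the aldehyde carbon, and C5-O6 joins the central carbon of the ketene to the aldehyde oxygen. Of the drawn double bonds, C8-C5 drops to a single bond and C9-O6 drops to a single bond. The one group that is changed is the substituent on C9: a trifluoromethyl group in the trifluoromethyl member, a methyl group in the methyl member. On each side that group sits on C9, an atom whose bonds change: the aldehyde carbon on the left, a ring carbon on the right.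

Right-hand side less left-hand side, taken between the separate, relaxed molecules of the two sides: that is either member's reaction energy; what is compared throughout is the electronic reaction energy in the gas phase; structures are not part of the comparison: reactants and products are those optimised at B3LYP-D3(BJ)/def2-SVP for both levels; two reaction energies within 1.0 kcal/mol of each other are too close to call; otherwise the more negative one is named as the lower. The trifluoromethyl member has a reaction energy of -42.2 kcal/mol at B3LYP-D3(BJ)/def2-SVP, the methyl member one of -37.4 kcal/mol: a difference of 4.8 kcal/mol, and the trifluoromethyl member lies lower. At B3LYP-D3(BJ)/def2-TZVP, -35.6 kcal/mol is computed as the reaction energy of the trifluoromethyl member, -31.9 kcal/mol as that of the methyl member: the trifluoromethyl member is lower in reaction energy by 3.7 kcal/mol. The difference, the methyl member's reaction energy less the trifluoromethyl member's, is what a formal exchange would cost or give: the methyl member's reaction forwards together with the trifluoromethyl member's backwards. Putting B3LYP-D3(BJ)/def2-TZVP in place of B3LYP-D3(BJ)/def2-SVP shifts the trifluoromethyl member's reaction energy by +6.6 kcal/mol and the methyl member's by +5.5 kcal/mol: the difference goes from +4.8 kcal/mol to +3.7 kcal/mol, a change of 1.1 kcal/mol. For 461 pairs from 357 reactions of the class, one reaction energy shifts by 6.2 kcal/mol and a pair's difference by 0.4 kcal/mol (median sizes); in eight pairs out of ten the difference changes by 1.1 kcal/mol at most; of 393 pairs with a lower member at B3LYP-D3(BJ)/def2-SVP, that member is still the lower at B3LYP-D3(BJ)/def2-TZVP in 382, the other one in none, and the call is too close in 11; that count includes this pair. In the case of one more pair from this class, the difference at B3LYP-D3(BJ)/def2-SVP is kept as the estimate at B3LYP-D3(BJ)/def2-TZVP, with 1.1 kcal/mol either way covering eight cases out of ten; the ranking is kept in 382 of 393 ranked pairs; the 0.4 kcal/mol of a difference compares with 6.2 kcal/mol for a reaction energy on its own: at least double; what is measured is the change of level, not the error of either level. Held against that rule, this pair's difference changes by 1.1 kcal/mol, within the rule's 1.1 kcal/mol; the ranking is the same both times: the trifluoromethyl member lies lower at B3LYP-D3(BJ)/def2-SVP and at B3LYP-D3(BJ)/def2-TZVP.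

How often such an estimate holds was counted on some computed cases of the class; for further cases it may hold less often.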